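`CC/[CH:7]=[N+:3](/C)[O-:5].N#CC[C:2]#[CH:4]>>CC[C@H:7]1[N:3](C)[O:5][CH:4]=[C:2]1CC#N`

`CC/[CH:7]=[N+:3](/C)[O-:5].FC(F)[C:2]#[CH:4]>>CC[C@@H:7]1[N:3](C)[O:5][CH:4]=[C:2]1C(F)F`

As drawn, from left to right, either reaction is a 1,3-dipolar cycloaddition of a nitrone to an alkyne.

One group changes between the two drawings, and it sits on C2: the cyanomethyl member has a cyanomethyl group there, a methylene carrying a cyano group, and the difluoromethyl member has a difluoromethyl group there, a carbon carrying two fluorines and a hydrogen. The rest of the drawing is shared. The nitrone is the same molecule in both: C7 carries an ethyl group and a hydrogen and is double-bonded to N3, N3 carries a methyl group and the formal positive charge, and O5, single-bonded to N3, carries the formal negative charge. The alkyne in each member is a terminal one, with C4 as the end carbon holding its hydrogen and C2 as the inner carbon holding the changed group. Two bonds form, C7-C2 and O5-C4, and no bond is drawn as breaking. C7-N3 drops to a single bond, and C2-C4 goes from triple to double. The changed group stands directly on an atom that gains a bond. Each product is a five-membered ring of C7, N3, O5, C4 and C2, with the ethyl group on C7, the methyl group on N3, and the cyanomethyl or difluoromethyl group on C2, at one end of the ring double bond.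

Electronic energy and the gas phase apply to every barrier here; one set of geometries, from B3LYP-D3(BJ)/def2-SVP, serves both levels; for either member a barrier is the height above the separated molecules; a gap is called only where it is larger than 1.0 kcal/mol.

At B3LYP/def2-SVP the barrier is 15.5 kcal/mol for the cyanomethyl member and 10.3 kcal/mol for the difluoromethyl member: the difluoromethyl member has the lower barrier, by 5.2 kcal/mol.

The barriers at B3LYP-D3(BJ)/def2-SVP are 7.4 kcal/mol for the cyanomethyl member and 3.1 kcal/mol for the difluoromethyl member; the gap is 4.3 kcal/mol, and the lower barrier is the difluoromethyl member's.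

The change from B3LYP/def2-SVP to B3LYP-D3(BJ)/def2-SVP moves the cyanomethyl member's barrier by -8.1 kcal/mol and the difluoromethyl member's by -7.2 kcal/mol; taken as the difluoromethyl member's barrier less the cyanomethyl member's, the gap is -5.2 kcal/mol at B3LYP/def2-SVP and -4.3 kcal/mol at B3LYP-D3(BJ)/def2-SVP, a move of 0.9 kcal/mol.

Taking the counted pairs of the class together, 266 pairs of 274 reactions, by size, the median move is 7.4 kcal/mol for a barrier and 0.6 kcal/mol for a gap, and eight gaps of ten move by 1.1 kcal/mol or less; among the 181 pairs with a called gap at B3LYP/def2-SVP the order is the same at B3LYP-D3(BJ)/def2-SVP for 157, the other way round for 2 and too close to call for 22; this pair is one of those counted.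

As for a further pair of this class, take the gap at B3LYP/def2-SVP as the estimate of the gap at B3LYP-D3(BJ)/def2-SVP, usually to within 1.1 kcal/mol; the barriers themselves move at least twice as far: 7.4 kcal/mol in the median against 0.6 kcal/mol; these numbers are on the change of level alone, not on how true either level is.

The gap of this pair moves by 0.9 kcal/mol, which lies within the 1.1 kcal/mol that covers eight cases of ten; the order of the two holds, with the difluoromethyl member the lower at B3LYP/def2-SVP as at B3LYP-D3(BJ)/def2-SVP.

How often such an estimate holds was counted on some computed cases of the class; for further cases it may hold less often.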